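`C=C[C:5]#[N+:3][O-:1].CC[C:2](C)=[S:8]>>C=C[C:5]1=[N:3][O:1][C@:2](C)(CC)[S:8]1` is the ethyl member; `C=C[C:5]#[N+:3][O-:1].C[C:2](c1ncco1)=[S:8]>>C=C[C:5]1=[N:3][O:1][C@@:2](C)(c2ncco2)[S:8]1` is the oxazol-2-yl member. Taken from left to right as drawn, the one reaction is a 1,3-dipolar cycloaddition of a nitrile oxide to a thiocarbonyl group and so is the other.

One group separates the two: the ethyl member has an ethyl group where the oxazol-2-yl member has an oxazol-2-yl group. The left-hand side of each reaction is two molecules. One, in both, is the nitrile oxide: a vinyl group on C5, C5 triple-bonded to N3, and N3 bonded to O1, with a positive formal charge on N3 and a negative one on O1. The other is the thiocarbonyl compound, where C2 holds a methyl group, the changed group and a double bond to S8. The right-hand side of each is one molecule, a five-membered ring running C5, N3, O1, C2, S8 and back to C5. Two bonds form: C5-S8 and O1-C2. S8-C2 drops to a single bond. C5-N3 is a double bond on the right-hand side, and its triple bond is gone. The formal charges on N3 and O1 are gone as well. On both sides the changed group sits directly on C2, one of the atoms whose bonds change; on the right-hand side C2 is the ring atom between O1 and S8. The oxazol-2-yl group is attached through the ring carbon between its own nitrogen and oxygen.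

A difference of 1.0 kcal/mol or less is too close to call; above that, the lower reaction energy is the more negative or less positive one; for both members the reaction energy is taken between the separate, relaxed molecules of the two sides, right-hand side less left-hand side; at neither level is a structure relaxed again: reactants and products stand as optimised at B3LYP-D3(BJ)/def2-SVP; only the level changes; the reaction energies stay electronic and in the gas phase. Taken at M06-2X/def2-TZVP, the reaction energy is -46.4 kcal/mol in the ethyl member's case and -40.7 kcal/mol in the oxazol-2-yl member's: a difference of 5.7 kcal/mol, and the ethyl member lies lower. The ethyl member has a reaction energy of -49.6 kcal/mol at ωB97M-V/def2-TZVP, the oxazol-2-yl member one of -44.9 kcal/mol; the ethyl member's reaction energy is the lower of the two, by 4.7 kcal/mol. The difference, the oxazol-2-yl member's reaction energy less the ethyl member's, is itself a reaction energy: that of a formal exchange, the oxazol-2-yl member's reaction run forwards and the ethyl member's run backwards. The ethyl member's reaction energy shifts by -3.2 kcal/mol between M06-2X/def2-TZVP and ωB97M-V/def2-TZVP; the oxazol-2-yl member's shifts by -4.2 kcal/mol: the difference goes from +5.7 kcal/mol to +4.7 kcal/mol, a change of 1.0 kcal/mol. Within the class (83 counted pairs from 59 reactions), signs aside, the median is 3.0 kcal/mol for a reaction energy's shift and 0.9 kcal/mol for a difference's change, and 1.2 kcal/mol bounds the change in eight pairs out of ten; of 56 pairs with a lower member at M06-2X/def2-TZVP, that member is still the lower at ωB97M-V/def2-TZVP in 53, the other one in none, and the call is too close in 3; this pair is part of that count. For one more pair from the class, the difference at M06-2X/def2-TZVP is kept as the estimate at ωB97M-V/def2-TZVP, with 1.2 kcal/mol either way covering eight cases out of ten; the lower member stays the lower in 53 of 56 pairs that can be ranked; for a single reaction energy the median shift is 3.0 kcal/mol, two times the difference's 0.9 kcal/mol or more; whether either level is right in itself, these counts do not say. In this pair the difference changes by 1.0 kcal/mol, within the rule's 1.2 kcal/mol; the ranking is the same both times: the ethyl member lies lower at M06-2X/def2-TZVP and at ωB97M-V/def2-TZVP.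

How often such an estimate holds was counted on some computed cases of the class; for further cases it may hold less often.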